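`COC(OC)[C:1](=[CH2:6])[N-:8][N+:7]#[C:4]c1ccccc1>>COC(OC)[C:1]1=[N:8][N:7]=[C:4](c2ccccc2)[CH2:6]1`

`c1ccc([C:4]#[N+:7][N-:8][C:1](c2cccnc2)=[CH2:6])cc1>>c1ccc([C:4]2=[N:7][N:8]=[C:1](c3cccnc3)[CH2:6]2)cc1`

As drawn, from left to right, either reaction is a 1,5-electrocyclisation of an N-vinyl nitrile imine.

Both reactions share one open chain: a phenyl group on C4, a triple bond from C4 to N7, N7 bonded to N8, N8 bonded to C1, and a double bond from C1 to the methylene carbon C6. N7 bears a formal positive charge and N8 a formal negative one. The two ends of the chain, C4 and C6, are the atoms that meet. One bond forms, C4-C6, and it closes a five-membered ring of C1, N8, N7, C4 and C6. No bond breaks as drawn. N8-C1 rises to a double bond, C1-C6 drops to a single bond, and C4-N7, triple in the reactant, is drawn double in the product.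

One group differs, and it stands on C1. In the dimethoxymethyl member it is a carbon bearing two methoxy groups and one hydrogen. In the 3-pyridyl member it is a pyridine ring, attached through a carbon with one ring atom between that carbon and the ring nitrogen. C1 is an atom whose bonds change order, and it is directly bonded to C6, so the group sits on a reacting atom, next to one end of the new bond. Each product is a neutral five-membered ring with two adjacent nitrogens, carrying the phenyl group on C4 and the varied group on C1, with the methylene carbon C6 joining those two atoms.

A barrier means, for both members, the height above the reactant at its lowest located minimum; electronic energy and the level B3LYP-D3(BJ)/def2-SVP apply to every barrier here; no structure is optimised anew in the solvent model: the geometries are the gas-phase ones; at 1.0 kcal/mol or less a gap counts as too close to call.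

The dimethoxymethyl member comes to a barrier of 17.5 kcal/mol in the gas phase, the 3-pyridyl member to one of 16.0 kcal/mol; between the two lies a gap of 1.5 kcal/mol, the 3-pyridyl member being the lower.

The barriers in a conductor-like polarizable continuum model of toluene are 17.4 kcal/mol for the dimethoxymethyl member and 16.0 kcal/mol for the 3-pyridyl member: the 3-pyridyl member has the lower barrier, by 1.4 kcal/mol.

The change from the gas phase to the conductor-like model of toluene moves the dimethoxymethyl member's barrier by -0.1 kcal/mol and the 3-pyridyl member's by 0.0 kcal/mol; with its sign, as the 3-pyridyl member's barrier less the dimethoxymethyl member's, the gap reads -1.5 kcal/mol and then -1.4 kcal/mol: a move of 0.1 kcal/mol.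

With 86 pairs of 59 reactions of this class counted, barriers move by 0.3 kcal/mol in the median, gaps by 0.2 kcal/mol, each taken without its sign; in eight of ten pairs the gap moves by 0.4 kcal/mol at most; among the 41 pairs with a called gap in the gas phase the order is the same in the conductor-like model of toluene for 32, the other way round for none and too close to call for 9; the count takes in this pair too.

As for a further pair of this class, take the gap in the gas phase as the estimate of the gap in the conductor-like model of toluene, usually to within 0.4 kcal/mol; the barriers themselves move somewhat further: 0.3 kcal/mol in the median against 0.2 kcal/mol, less than twice as far; these numbers leave aside how near the continuum model comes to the truth.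

With 0.1 kcal/mol, the move of this pair's gap lies within the allowance of 0.4 kcal/mol; the order of the two holds, with the 3-pyridyl member the lower in the gas phase as in the conductor-like model of toluene.

How often such an estimate holds was counted on some computed cases of the class; for further cases it may hold less often.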